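Look at the two molecules as drawn, `CO/[CH:9]=[CH:8]/[CH:4]=[CH2:1]` and `N#C[CH:7]=[CH2:3]`. Where do the groups sit? The methoxy group stands on C9, one end of the four-carbon chain that runs through C8 and C4 to the methylene end C1. The cyano group stands on C7, and C3 is a plain methylene end. To reach `CO[C@H:9]1[CH:8]=[CH:4][CH2:1][C@H:7](C#N)[CH2:3]1`, C1-C7 forms and C9-C3 forms. The reacting atoms make a ring of six at the transition state, which has the exo shape. In the drawn product C4-C8 rises to a double bond. Each of C1-C4, C8-C9 and C7-C3 drops to a single bond.

How high would you put the climb with no computer at hand? The forecaster reasoned that the methoxy group pushes up the filled frontier orbital of one partner and that the cyano group pulls down the empty one of the other. It reasoned that the gap between them would be small, so a low climb was expected. For the reaction energy the forecaster argued that two pi bonds are traded for two sigma bonds, which should release much energy. It thought that losing the conjugation of the methoxy oxygen with the chain would take a little of that away.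

Now you need a convention: what follows is electronic energy at ωB97M-V/def2-TZVP on geometries from B3LYP-D3(BJ)/def2-SVP in the gas phase wherever nothing else is named, with each barrier counted from the separated molecules. The calculation gives a 20.6 kcal/mol barrier in electronic energy above the separated molecules at ωB97M-V/def2-TZVP//B3LYP-D3(BJ)/def2-SVP in the gas phase. On that count, the blind forecast of 18.0 kcal/mol for the barrier in electronic energy above the separated molecules at ωB97M-V/def2-TZVP//B3LYP-D3(BJ)/def2-SVP in the gas phase came out 2.6 kcal/mol too low. For the whole step the calculation gives a reaction energy of -43.5 kcal/mol in electronic energy between the separate, relaxed molecules of the two sides at ωB97M-V/def2-TZVP//B3LYP-D3(BJ)/def2-SVP in the gas phase. On this second count, the blind forecast of -39.0 kcal/mol for the reaction energy in electronic energy between the separate, relaxed molecules of the two sides at ωB97M-V/def2-TZVP//B3LYP-D3(BJ)/def2-SVP in the gas phase came out 4.5 kcal/mol too high.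

From where else can you count? The two partners form a complex on the way in, and from there the calculation gives a 22.5 kcal/mol barrier in electronic energy above the complex of the two partners at ωB97M-V/def2-TZVP//B3LYP-D3(BJ)/def2-SVP in the gas phase. At the level of the geometry itself, counted from the complex of the two partners the barrier in electronic energy at B3LYP-D3(BJ)/def2-SVP in the gas phase is 3.2 kcal/mol higher than counted from the separated molecules. The depth of the complex is no sharp number here: in a double-zeta basis close partners borrow each other's basis functions, and that lowers both the complex and the transition state by a few kcal/mol against the separated molecules.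

What do the other levels make of this geometry? Set side by side, the same saddle point gives a barrier in electronic energy above the separated molecules in the gas phase of 14.7 kcal/mol at B3LYP-D3(BJ)/def2-SVP, 19.7 kcal/mol at M06-2X/def2-TZVP, 18.7 kcal/mol at ωB97X-D/def2-SVP and 20.6 kcal/mol at ωB97M-V/def2-TZVP. Against the geometry's own level, going from B3LYP-D3(BJ)/def2-SVP to M06-2X/def2-TZVP//B3LYP-D3(BJ)/def2-SVP, in electronic energy in the gas phase, raises the barrier by 5.0 kcal/mol. Likewise, going from B3LYP-D3(BJ)/def2-SVP to ωB97X-D/def2-SVP//B3LYP-D3(BJ)/def2-SVP, in electronic energy in the gas phase, raises the barrier by 4.0 kcal/mol.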